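Here is the structure. `Cc1nc(s[c:4]1[C:5]([N:2]([CH3:1])[C@H:6]1CCCN(c2cc(C(=O)O)ccc2)C1)=[O:3])-c1ccc(cc1)Cl` I start at the chlorine on the phenyl ring. That ring joins the thiazole. The thiazole carries a methyl group, and its C4 bonds to the carbonyl carbon C5. C5 holds O3 and N2. N2 holds the methyl C1 and C6, a carbon of the piperidine ring. The piperidine nitrogen carries a benzene ring with a carboxylic acid. The moving part is C5-N2. No bond forms or breaks: this is a rotation about the bond from carbon to nitrogen in a tertiary amide. In the form it leaves C1 stands on the side of O3, and in the form it reaches C6 does. The origin of both geometries and energies is OrbMol v2 (a neural network potential).

The forecaster worked from the drawing, the kind of step and a note on the starting form, with no number in hand, and reasoned that turning C5-N2 broke the overlap of the nitrogen lone pair with the carbonyl. It took a plain tertiary amide as its reference and judged that several features lowered the cost here. It thought the electron-rich thiazole at C4 donated into the carbonyl and competed with nitrogen, though the neighbouring ring methyl twisted the ring partly out of plane and weakened that donation. It also reasoned that the crowding of the bulky C6 against the thiazole and its methyl was relieved at the saddle. For the end form, it judged that a bulky secondary group preferred the oxygen side, where the hydrogen on C6 could lie near O3, and that the twisted ring softened this preference without reversing it. At the saddle it pictured the nitrogen pyramidalising and losing its conjugation, with the moving bond stretching.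

I turn to the energies. The scale is gas-phase electronic energy, from the starting form. The profile holds a 13.7 kcal/mol barrier. The barrier belongs to a single starting conformer. Counted from the start, the final form is 3.7 kcal/mol higher. I also find a return barrier of 10.0 kcal/mol. On the barrier the forecaster named 15.0 kcal/mol, which is 1.3 kcal/mol too high. For end minus start the forecast was -0.8 kcal/mol, 4.5 kcal/mol too low.

Now I follow the atoms. C5-N2 passes from 1.37 Å in the form it leaves to 1.44 Å in the transition structure and to 1.37 Å in the form it reaches. For the axis at the saddle point the guess, 1.44 Å, equals what was computed. The sum of the three bond angles at N2 goes from 358° in the form it leaves to about 340° at the transition state and to 359° in the form it reaches. C5-O3 goes from 1.22 Å through 1.21 Å in the transition state to 1.22 Å. In the form it leaves C5-C4 is 1.49 Å, at the transition state 1.46 Å, in the form it reaches 1.49 Å. Next I track the groups on N2. In the form it leaves the dihedral angle O3-C5-N2-C1 is about 0°, at the transition state 71°, in the form it reaches about 160°. In the form it leaves the dihedral angle O3-C5-N2-C6 is about 165°, at the transition state -60°, in the form it reaches about -5°. At the transition state C1 and C6 straddle the carbonyl plane and lean toward O3. Other bonds join in. The group joined through C4-C5 turns as well. A turn about N2-C6 comes with the motion. OrbMol v2 mimics ωB97M-V in def2-TZVPD. My last note concerns the search. Only one of the two ways over the top was followed.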